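`CO/[CH:9]=[CH:7]/[CH:4]=[CH:1]/C.C[CH:2]=[O:8]`

The two bonds to make are C9-C2 and C1-O8, in this reaction: `CO/[CH:9]=[CH:7]/[CH:4]=[CH:1]/C.C[CH:2]=[O:8]>>CO[C@H:9]1[CH:7]=[CH:4][C@@H:1](C)[O:8][C@H:2]1C`. As drawn, from left to right, this step is a hetero-Diels-Alder reaction of a diene with a heterodienophile.

The diene, `C/[CH:1]=[CH:4]/[CH:7]=[CH:9]/OC`, is a chain of four carbons running C9, C7, C4, C1, with double bonds at C9-C7 and C4-C1 and a single bond at C7-C4. Both double bonds are drawn trans. The two ends of the chain carry different groups: C9 bears a methoxy group and one hydrogen, while C1 bears a methyl group and one hydrogen. C7 and C4 each bear one hydrogen. The other partner, `C[CH:2]=[O:8]`, is acetaldehyde. Its carbonyl carbon C2 bears a methyl group and one hydrogen, and its double bond runs to O8, which bears nothing else.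

The labels fix the pairing: C9, the methoxy end of the diene, takes the carbonyl carbon C2 in the new bond C9-C2, and C1, the methyl end, takes the oxygen in the new bond C1-O8. C9-C7 drops to a single bond, C4-C1 drops to a single bond, and C2-O8 drops to a single bond, while C7-C4 rises to a double bond. No atom leaves either molecule. At the saddle point the reacting atoms form a ring of six atoms, and the transition state is endo.

The product, `CO[C@H:9]1[CH:7]=[CH:4][C@@H:1](C)[O:8][C@H:2]1C`, has a new six-membered ring of five carbons and one oxygen. O8 now bears both C2 and C1, and C9, C2 and C1 are each drawn as stereocentres.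

Electronic energies in the gas phase, barriers from the separated molecules; both levels on geometries from B3LYP-D3(BJ)/def2-SVP. This step's barrier is 27.1 kcal/mol at M06-2X/def2-TZVP and 26.7 kcal/mol at ωB97M-V/def2-TZVP: it moves by -0.4 kcal/mol. The 638 steps of its class computed alike show -0.2 kcal/mol in the median for that change, eight of ten between -1.2 kcal/mol and +0.8 kcal/mol: this step lies inside that span. A small median move, -0.2 kcal/mol: on a next step of this class computed alike allow for 1.0 kcal/mol around the barrier at M06-2X/def2-TZVP with the median added: so near the sum came to the barrier at ωB97M-V/def2-TZVP in eight of ten or more of these steps. This step's own sum, 26.9 kcal/mol, misses its barrier at ωB97M-V/def2-TZVP by 0.2 kcal/mol: within the allowance.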